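`C[N@@+:7](c1cccc(C#N)c1)([CH2:9][C:3]#[CH:6])[O-:1]`

One bond has to be made, C6-O1, and one has to be broken, C9-N7, in this reaction as drawn: `C[N@@+:7](c1cccc(C#N)c1)([CH2:9][C:3]#[CH:6])[O-:1]>>C[N:7](c1cccc(C#N)c1)[O:1][CH:6]=[C:3]=[CH2:9]`. As drawn, from left to right, this step is a [2,3] shift of propargylamine N-oxides to O-allenyl hydroxylamines. The reactant is an N-oxide whose nitrogen, N7, carries four different groups: O1, a methyl group, a phenyl ring with a cyano group meta to N7, and the methylene carbon C9. N7 bears the formal positive charge and O1 the formal negative charge. C9 belongs to a propargyl chain: a single bond joins it to C3, and a triple bond joins C3 to C6, the terminal carbon, which bears one hydrogen. Along the chain, N7, C9 and C3 separate O1 from C6. In the step, C6-O1 forms, joining the oxygen to the terminal alkyne carbon, and C9-N7 breaks, taking the methylene carbon off the nitrogen. The product is an uncharged O-allenyl hydroxylamine, in which O1 links N7 to C6. C3-C9 rises to a double bond and C6-C3 drops to a double bond, which makes C3 the middle carbon of an allene with a methylene end at C9.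

Both barriers start from the reactant at its lowest located minimum; B3LYP-D3(BJ)/def2-SVP is the level of geometries, harmonic frequencies and energies alike; the gas is ideal, 1 atm, 298.15 K; in this class one molecule passes through the saddle point. A free energy of activation holds more than the electronic barrier: the changes in zero-point energy and thermal enthalpy, and the entropy change times minus the temperature. The electronic barrier of this step, 12.6 kcal/mol, becomes 10.6 kcal/mol in free energy: the correction amounts to -2.0 kcal/mol. The entropy term alone comes to -0.4 kcal/mol: a single molecule keeps its translation and nearly all its rotation on the way to the saddle point. In the 36 steps counted for this class the median correction is -1.8 kcal/mol, four in five from -2.1 kcal/mol to -0.8 kcal/mol; this step's correction lies inside that range. The class's lesson for a further step: electronic barrier less 1.8 kcal/mol for the barrier in free energy; a margin of 1.0 kcal/mol covered at least four in five counted steps. Applied here the rule yields 10.8 kcal/mol, the calculation 10.6 kcal/mol; that leaves 0.2 kcal/mol, which is inside the margin. On the same geometries the more reliable ωB97M-V/def2-TZVP gives this step an electronic barrier of 22.5 kcal/mol.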